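All right, let us look at what is on the board. `c1cncc([C@H:6]2O[CH2:9][CH:1]=[CH:5]2)c1` is a ring in which one oxygen stands between C6 and C9. C6 carries H6 and the pyridine ring, and its other ring neighbour is C5. C9 carries H9 and a second hydrogen, and its other ring neighbour is C1. C1 and C5 are joined by the drawn double bond, so the ring runs from C6 through C5, C1 and C9 and back through the oxygen. The pyridine ring is attached at C6, and none of its own bonds is on our list. The oxygen keeps both of its bonds as well. What does change? Two bonds to hydrogen break, H6-C6 and C9-H9, and one bond forms, H6-H9. C6-C5 and C1-C9 rise to double bonds, and C5-C1 drops to a single bond. On the right of the arrow we write `c1cncc(-[c:6]2[cH:5][cH:1][cH:9]o2)c1` and a hydrogen molecule, with C6 holding only the pyridine ring and C9 holding one hydrogen.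

As drawn, from left to right, this step is a loss of dihydrogen from a five-membered ring (a 1,4-elimination across the ring).

What would we expect from these structures alone? The forecaster reasoned that nothing else would change in the molecule. It concluded that a single saddle point should connect the two ends, with no intermediate between them. The forecaster argued that two strong carbon-hydrogen bonds would have to give way before the new hydrogen-hydrogen bond and the new ring paid anything back. It concluded that the saddle point should carry that cost and come late. The pyridine ring on C6 was thought to help a little. The forecaster reasoned that this ring would loosen H6-C6 more easily than C9-H9 could be loosened. H6 should then swing toward H9, so that H6-H9 would change before C9-H9. C9-H9 should be the last of the bonds to finish. For the height, the forecaster started from the unsubstituted ring and reasoned that the barrier should come down somewhat for the weakened bond. It assumed that the functional would also treat such a saddle point gently.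

Now we need the calculation, and we should agree on our terms. For energies, barriers are counted from the minimum at the reactant end of the path; unless something else is named they are given in electronic energy, in the gas phase, at B3LYP-D3(BJ)/def2-SVP. Charges are IAO charges and bond orders are Wiberg bond orders in the IAO basis.

The stretch of the path in which the bonds change is what we follow now. We begin near its start, with our eyes on H6, H9 and the two carbons that hold them. At 5% of the stretch of the path in which the bonds change the electronic energy at B3LYP-D3(BJ)/def2-SVP in the gas phase is 24.7 kcal/mol above the minimum at the reactant end of the path, with H6-H9 at 1.61 Å (bond order 0.05), H6-C6 at 1.20 Å (0.82), C9-H9 at 1.17 Å (0.86).

Where on this stretch does the saddle point lie? The transition state comes at 37% of the stretch of the path in which the bonds change. And how high does it stand? The calculation finds a barrier in electronic energy above the minimum at the reactant end of the path at B3LYP-D3(BJ)/def2-SVP in the gas phase that comes to 48.4 kcal/mol. Right beside it we write a barrier in electronic energy above the minimum at the reactant end of the path at ωB97M-V/def2-TZVP//B3LYP-D3(BJ)/def2-SVP in the gas phase that comes to 52.0 kcal/mol. The blind forecast of 46.0 kcal/mol for the barrier in electronic energy above the minimum at the reactant end of the path at B3LYP-D3(BJ)/def2-SVP in the gas phase was 2.4 kcal/mol too low. On the place of the saddle point: the blind forecast that the transition state would be late does not hold: judged by how far the bond changes have come, the transition state is central.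

Let us stay at the saddle point and compare the two bonds that hold the departing hydrogens. At the transition state, H6-C6 and C9-H9 are about equally far along.

Do the bonds change together or one after the other? We take each of the three bonds in turn along the stretch. H6-C6 is half changed at 37% of the stretch of the path in which the bonds change; C9-H9 is half changed at 39% of that stretch; H6-H9 is half changed at 42% of that stretch. Turning to the sequence, the blind forecast that H6-H9 would change before C9-H9 along the path stays open: the calculation does not settle it. The forecast that the path would run in one stage holds: the path has a single stage.

Past the saddle point we read the same three bonds once more, at the far edge of the stretch. There the optimised path gives this view of the molecule: at 92% of the stretch of the path in which the bonds change the electronic energy at B3LYP-D3(BJ)/def2-SVP in the gas phase is 22.3 kcal/mol above the minimum at the reactant end of the path, with H6-H9 at 0.77 Å (bond order 0.91), H6-C6 at 2.05 Å (0.05), C9-H9 at 2.02 Å (0.06). The point at 92% of that stretch is not the path's end: its energy stands 16.1 kcal/mol above the minimum at the product end of the path. For the whole step the calculation gives a reaction energy in electronic energy between the minima at the two ends of the path at B3LYP-D3(BJ)/def2-SVP in the gas phase that comes to 6.2 kcal/mol.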